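Which bonds have to be made and broken across `O=[N+]([O-])c1ccc([C:5]2=[CH:3][C@H:10]3[C:9](=O)[O:8][C@@H:4]2[C:1](C(F)(F)F)=[CH:2]3)cc1>>O=[C:9]=[O:8].O=[N+]([O-])c1ccc(-[c:5]2[cH:4][c:1](C(F)(F)F)[cH:2][cH:10][cH:3]2)cc1`?

The step drawn here, read from left to right, is a retro-Diels-Alder loss of carbon dioxide from the bicyclic adduct of a 2-pyrone and an alkyne.

Two bonds break, C10-C9 and C4-O8, and none forms.

How are these atoms joined in the reactant? C10 and C4 are the bridgeheads of a bicycle, and three bridges of two atoms each run between them. One bridge is the lactone link, C9 and O8, with C9 bonded to C10 and carrying the carbonyl oxygen, and O8 bonded to C4. Another is C3 and C5, with C3 on C10 and C5 on C4, drawn with a double bond. The third is C2 and C1, with C2 on C10 and C1 on C4, also drawn with a double bond.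

What sits on these atoms? C5 bears the para-nitrophenyl group, C1 bears the trifluoromethyl group, and C2, C3, C4 and C10 carry one hydrogen each.

What do the products hold? C9, O8 and the carbonyl oxygen make up carbon dioxide, in which O8-C9 rises to a double bond. C10, C3, C5, C4, C1 and C2 make up a six-membered benzene ring of the biphenyl, with C5 and C1 meta to each other. In that ring C10-C2, C10-C3, C1-C4 and C4-C5, drawn single in the reactant, gain double-bond character. C2-C1 and C3-C5, drawn double in the reactant, stand there as bonds of the benzene ring.

As its zero a barrier has the reactant at its lowest located minimum; the structures are the gas-phase ones throughout, and a solvent model is laid on them in single-point calculations; the level is B3LYP-D3(BJ)/def2-SVP throughout, and the kind of energy is electronic.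

This step has a barrier of 16.7 kcal/mol in the gas phase and one of 16.1 kcal/mol in a conductor-like polarizable continuum model of acetonitrile: the change of medium shifts the barrier by -0.6 kcal/mol.

In the class as counted, 367 steps, the shift of the barrier has -1.0 kcal/mol as its median and -1.8 kcal/mol to -0.2 kcal/mol as the span of eight in ten; this step, itself counted, lies within that span.

Should a further step of the class come up, the estimate of the barrier in the conductor-like model of acetonitrile is the value in the gas phase less 1.0 kcal/mol, in most cases within 0.8 kcal/mol, the farthest that the span runs from its median; that margin is on the change of medium alone; at 0.8 kcal/mol the margin is over half of the median's 1.0 kcal/mol: the rule says which way the barrier shifts rather than how far.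

On the present step 16.7 kcal/mol less 1.0 kcal/mol comes out at 15.7 kcal/mol, and the calculation in the conductor-like model of acetonitrile has 16.1 kcal/mol, so that 0.4 kcal/mol lies between the two, inside the margin; without the 1.0 kcal/mol of the rule the gap is 0.6 kcal/mol.

How often such an estimate holds was counted on some computed cases of the class; for further cases it may hold less often.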